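Question: for the fragmentation `[H]/[N:4]=[C:3](/C(=C)C)[CH2:9][CH2:8][NH2:6]>>C=C(C)[C:3]([NH2:4])=[CH2:9].[NH:6]=[CH2:8]`, which bonds change, and how high is the barrier at each of the levels applied to it?

Answer. N4-H6 forms, while N6-H6 and C9-C8 break. The reactant `[H]/[N:4]=[C:3](/C(=C)C)[CH2:9][CH2:8][NH2:6]` carries an imine nitrogen, N4, on C3, and from C3 a chain of two methylene groups, C9 and C8, runs to the amine nitrogen N6, which holds H6. When H6 passes from N6 to N4 and the chain is cut between C9 and C8, two molecules are left. In the drawn structures C8-N6 rises to a double bond, which gives the small imine `C=N`. C9-C3 rises to a double bond and C3-N4 drops to a single bond, which gives the amino diene `C=C(C)[C:3](=[CH2:9])[NH2:4]`. The isopropenyl group on C3 is the same on both sides of the arrow.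

At the saddle point the reacting atoms H6, N4, C3, C9, C8 and N6 form a ring of six atoms. The saddle point and the minima on both sides of it were optimised at B3LYP-D3(BJ)/def2-SVP in the gas phase; every other level is a single point on those geometries.

What does the passage through this ring cost? What does the reaction energy come to? How far does each answer depend on the level that is asked? For the energies, barriers are counted from the minimum at the reactant end of the path; unless something else is named they are given in electronic energy, in the gas phase, at B3LYP-D3(BJ)/def2-SVP.

The barriers come first: on the geometries optimised at B3LYP-D3(BJ)/def2-SVP, the saddle point's and those of the minima on both sides, the barrier in electronic energy above the minimum at the reactant end of the path in the gas phase comes to 41.7 kcal/mol at B3LYP-D3(BJ)/def2-SVP, 43.1 kcal/mol at B3LYP/def2-SVP and 49.6 kcal/mol at ωB97M-V/def2-TZVP.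

Now the reaction energies, in the same order of levels. Between reactant and the pair of products the geometry's own level finds a 15.7 kcal/mol reaction energy in electronic energy between the minima at the two ends of the path at B3LYP-D3(BJ)/def2-SVP in the gas phase. With the dispersion term left out, the result is a 14.4 kcal/mol reaction energy in electronic energy between the minima at the two ends of the path at B3LYP/def2-SVP//B3LYP-D3(BJ)/def2-SVP in the gas phase. The third level yields an 18.0 kcal/mol reaction energy in electronic energy between the minima at the two ends of the path at ωB97M-V/def2-TZVP//B3LYP-D3(BJ)/def2-SVP in the gas phase.

The shifts of the barrier remain. For the dispersion term, at B3LYP-D3(BJ)/def2-SVP, in electronic energy, the D3(BJ) dispersion term lowers the barrier, counted from the minimum at the reactant end of the path, by 1.3 kcal/mol. For the third level, set against B3LYP-D3(BJ)/def2-SVP, ωB97M-V/def2-TZVP//B3LYP-D3(BJ)/def2-SVP raises the barrier, counted from the minimum at the reactant end of the path, by 7.9 kcal/mol, both in electronic energy in the gas phase.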